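Start with what hangs on the atoms that have to react. The azide `C[N:7]=[N+:8]=[N-:6]` has a methyl group on N7, N8 in the middle of the chain, and N6 at the open end with no group on it. The alkene `CCO[C:2]1=[CH:4]CCC1` is a five-membered carbon ring with its double bond between C2 and C4. C2 carries the ethoxy group through its oxygen and has a ring methylene next to it. C4 carries a hydrogen and also has a ring methylene next to it. So the two ends of the double bond differ, and so do the two ends of the azide.

Put together, the step as drawn is `C[N:7]=[N+:8]=[N-:6].CCO[C:2]1=[CH:4]CCC1>>CCO[C@:2]12CCC[C@H:4]1[N:6]=[N:8][N:7]2C`. The step drawn here, read from left to right, is a 1,3-dipolar cycloaddition of an azide to an alkene.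

Two bonds form: N7-C2 joins the methyl-bearing nitrogen to the ethoxy-bearing carbon, and N6-C4 joins the open end of the azide to the ring carbon with the hydrogen. The product `CCO[C@:2]12CCC[C@H:4]1[N:6]=[N:8][N:7]2C` has a new five-membered ring, fused to the old one along C2-C4. In the drawing, C2-C4 drops to a single bond and N7-N8 drops to a single bond, while N8-N6 is drawn double on both sides.

Height and timing have to come from the calculation. Unless something else is named, an energy here is an electronic energy at B3LYP-D3(BJ)/def2-SVP in the gas phase and a barrier is counted from the complex of the two partners. The charges are IAO charges and the bond orders are of Wiberg's kind, in the IAO basis.

The two distances to watch are N7-C2 and N6-C4. Once 2% of the stretch of the path in which the bonds change lies behind, the electronic energy at B3LYP-D3(BJ)/def2-SVP in the gas phase has come to 12.2 kcal/mol above the complex of the two partners; N7-C2 measures 2.56 Å (bond order 0.05), N6-C4 measures 2.53 Å (0.07).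

How high is the pass between the two ends? The calculation finds a 19.6 kcal/mol barrier at B3LYP-D3(BJ)/def2-SVP in the gas phase, in electronic energy, above the complex of the two partners. Right beside it stands a 24.4 kcal/mol barrier at ωB97M-V/def2-TZVP//B3LYP-D3(BJ)/def2-SVP in the gas phase, in electronic energy, above the complex of the two partners.

Where on the way does that pass lie? The transition state lies at 36% of the stretch of the path in which the bonds change.

How far have the new bonds come at that spot? Early or late is judged here by the bond orders: on average the two forming bonds have come 33% of their way at the transition state (early under 40%, late over 60%), which makes it early; the place on the way, in per cent of the stretch, is a second measure.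

Which of the two has come further there? At the transition state, N7-C2 is less advanced than N6-C4.

Do the bonds change together or one after the other? Along the path N7-C2 lags behind N6-C4. N6-C4 has made half of its change by 42% of the stretch of the path in which the bonds change, and N7-C2 has made half of its change by 63% of that stretch. The path has a single stage.

Now look again at N7-C2 and N6-C4. Once 75% of the stretch of the path in which the bonds change lies behind, the electronic energy at B3LYP-D3(BJ)/def2-SVP in the gas phase has come to 2.4 kcal/mol above the complex of the two partners; N7-C2 measures 1.92 Å (bond order 0.60), N6-C4 measures 1.56 Å (0.91).

The point at 75% of that stretch is not the path's end: its energy stands 27.0 kcal/mol above the minimum at the product end of the path. For the step as a whole, the calculation gives a reaction energy of -24.6 kcal/mol at B3LYP-D3(BJ)/def2-SVP in the gas phase, in electronic energy, between the minima at the two ends of the path.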